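The question asks which bonds change in `O=[C:9]1[CH2:4][C@H:5](c2ccco2)[CH2:1]1>>O=[C:9]=[CH2:4].c1coc([CH:5]=[CH2:1])c1` and how high the barrier of this step stands.

The reactant `O=[C:9]1[CH2:4][C@H:5](c2ccco2)[CH2:1]1` is a cyclobutanone, a four-membered carbon ring with a ketone in it. C9 is the carbonyl carbon and bears the oxygen. C4 and C1 are methylene groups, and each is bonded to C9 on one side and to C5 on the other. C5 is the one ring carbon with a substituent: it carries a hydrogen and a furan ring, joined through the furan carbon next to the furan oxygen. C5 and C9 stand opposite each other in the ring and share no bond. The two methylene groups are what links the furan-bearing carbon to the carbonyl carbon.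

The right side of the equation holds two molecules, ketene `[CH2:4]=[C:9]=O` and a vinylfuran `[CH2:1]=[CH:5]c1ccco1`. Ketene takes the oxygen with C9 and C4. The vinylfuran takes C5 and C1 with the furan ring. So the ring comes apart at two opposite bonds. C4-C5 breaks, and C1-C9 breaks. C4-C9 rises to a double bond, and C9 then has double bonds to both the oxygen and C4. C5-C1 rises to a double bond, and C1 ends as the methylene end of the vinyl group. No bond of the furan ring changes as drawn. Read from right to left, the equation is ketene adding across the vinyl double bond to close the four-membered ring.

No structure was relaxed in a solvent: each number there rests on single points at the gas-phase geometries and is set against the gas phase; energies are electronic, at B3LYP-D3(BJ)/def2-SVP, the barrier counted from the minimum at the reactant end of the path; 0.5 kcal/mol or less counts as about the same. For this cleavage of the ring the calculation finds a barrier of 36.5 kcal/mol in the gas phase. C5 keeps its furan ring through the step, and C9 keeps its oxygen. With the conductor-like model, acetonitrile lowers the barrier by 2.1 kcal/mol; toluene lowers it by 1.0 kcal/mol. With SMD, acetonitrile lowers the barrier by 0.9 kcal/mol; toluene raises it by 0.5 kcal/mol: the second counts as about the same as in the gas phase. For toluene SMD leaves the barrier 1.5 kcal/mol above the conductor-like model's, the larger of the two gaps between the models. Charges are IAO charges. The labelled atoms are C1, C4, C5 and C9, the carbons of the cyclobutanone ring as drawn: at them C4-C5 breaks, C1-C9 breaks, C4-C9 rises to a double bond and C5-C1 rises to a double bond. Signs aside, the labelled atoms bear about as much charge at the transition state as at the reactant end of the path. In every 100 steps computed alike whose labelled atoms bear about as much charge, signs aside, at the transition state, acetonitrile in the conductor-like model lowers the barrier in 51, raises it in 16 and leaves it about the same in 33: this step belongs to the 51 with the lower barrier; in SMD acetonitrile lowers this step's barrier.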